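The cyanomethyl member: `[N-:3]=[N+:4]=[O:7].C/[CH:8]=[CH:9]\CC#N>>C[C@H:8]1[O:7][N:4]=[N:3][C@H:9]1CC#N`. The nitro member: `[N-:3]=[N+:4]=[O:7].C/[CH:8]=[CH:9]\[N+](=O)[O-]>>C[C@H:8]1[O:7][N:4]=[N:3][C@H:9]1[N+](=O)[O-]`. Each of the two reactions drawn here, read from left to right, is a 1,3-dipolar cycloaddition of nitrous oxide to an alkene.

The single change between the two structures is the group on C9: the cyanomethyl member has a cyanomethyl group there, a methylene carbon bearing a cyano group, and the nitro member has a nitro group, bonded to C9 through its nitrogen. C9 is itself a reacting atom, one that gains a bond. All else is shared. Nitrous oxide is the chain N3, N4, O7, with a formal positive charge on N4 and a formal negative charge on N3. The alkene has its double bond between C8 and C9, with a methyl group on C8, cis to the group on C9. In both members O7-C8 and N3-C9 form, while O7-N4 and C8-C9 each drop to a single bond. Each product is a five-membered ring of C8, O7, N4, N3 and C9, with N3 and N4 doubly bonded, the methyl group on C8 and the varied group on C9.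

A barrier means, for both members, the height above the separated molecules; which barrier is the lower is said only for gaps over 1.0 kcal/mol; no structure is optimised anew in the solvent model: the geometries are the gas-phase ones; the barriers are given in electronic energy, all of them at B3LYP-D3(BJ)/def2-SVP. The barriers in the gas phase are 22.3 kcal/mol for the cyanomethyl member and 25.4 kcal/mol for the nitro member; between the two lies a gap of 3.1 kcal/mol, the cyanomethyl member being the lower. The cyanomethyl member comes to a barrier of 22.9 kcal/mol in a conductor-like polarizable continuum model of acetonitrile, the nitro member to one of 26.2 kcal/mol: the two lie 3.3 kcal/mol apart, and the cyanomethyl member has the lower barrier. From the gas phase to the conductor-like model of acetonitrile the cyanomethyl member's barrier moves by +0.6 kcal/mol and the nitro member's by +0.8 kcal/mol; with its sign, as the nitro member's barrier less the cyanomethyl member's, the gap reads +3.1 kcal/mol and then +3.3 kcal/mol: a move of 0.2 kcal/mol. Over 214 counted pairs, made of 201 reactions of this class, the median size of a barrier's move is 0.4 kcal/mol, that of a gap's move 0.5 kcal/mol; 1.0 kcal/mol or less is the move of eight gaps in ten; of the 120 pairs whose gap is called in the gas phase, the order in the conductor-like model of acetonitrile is the same in 108, the reverse in none and too close to call in 12; the count takes in this pair too. If a further pair of this class is in question, carry the gap over from the gas phase to the conductor-like model of acetonitrile unchanged and allow 1.0 kcal/mol, which covers eight cases of ten; a barrier by itself moves by 0.4 kcal/mol in the median, no further than a gap (0.5 kcal/mol); none of these numbers says how accurate the continuum model is. Here the gap moves by 0.2 kcal/mol, which is within the allowance of 1.0 kcal/mol; the cyanomethyl member has the lower barrier in the gas phase and in the conductor-like model of acetonitrile alike: the order holds.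

How often such an estimate holds was counted on some computed cases of the class; for further cases it may hold less often.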